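On seeing the structures, the mind goes straight to the lactone bridge that spans the six-membered ring of the reactant: `O=[C:4]1[C@H:7]2[CH:2]=[CH:9][C@@:11](c3ccccc3)([O:10]1)[CH:3]=[C:1]2CO>>O=[C:4]=[O:10].OC[c:1]1[cH:7][cH:2][cH:9][c:11](-c2ccccc2)[cH:3]1`. As drawn, from left to right, this step is a retro-Diels-Alder loss of carbon dioxide from the bicyclic adduct of a 2-pyrone and an alkyne. The forecaster reasoned that the bridge would leave in one concerted, six-electron event. It reasoned that the two alkenes of the ring and the electrons released from C11-O10 and C7-C4 should give a benzene ring, with C4-O10 rising to a double bond. The departing carbonyl fragment should leave as a linear molecule. The forecaster argued that forming that ring and releasing a stable small gas should make the step strongly downhill in free energy. That driving force should keep the barrier down against the cost of breaking two sigma bonds.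

The substituents were expected to set the balance between the two bonds. C11 bears a phenyl group and is bound to the ring oxygen O10. The forecaster reasoned that stretching C11-O10 should build positive character at C11, and that the phenyl group should stabilize it by conjugation. The departing ester oxygen should carry negative character toward the carbonyl. The forecaster concluded that the carbon-oxygen bond should run ahead of the carbon-carbon bond, and that C7-C4 should be the shorter of the two at the transition state. The forecaster judged that both bonds would be substantially stretched at the saddle point. It concluded that the transition state would be central even with that driving force. The forecaster guessed a value for each of the two lengths and for the free energy barrier.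

In the calculation, the bridge is held in place by C11-O10 measuring 1.47 Å at the reactant end of the path and C7-C4 measuring 1.55 Å. The computed saddle point has C11-O10 measuring 1.90 Å at the transition state. The forecast of 2.15 Å for C11-O10 came out 0.25 Å too long. The same structure has C7-C4 measuring 1.65 Å. The forecast of 2.05 Å for C7-C4 came out 0.40 Å too long.

For the bonding at the saddle point, the bond orders are of Wiberg's kind, in the IAO basis and the charges are IAO charges, at B3LYP-D3(BJ)/def2-SVP. The bridge is tied to the ring by C7-C4 with a bond order of 0.76 at the transition state and C11-O10 with a bond order of 0.48. Within the bridge itself stands O10-C4 with a bond order of 1.34. The two ring bonds drawn double in the reactant stand at C2-C9 with a bond order of 1.79 and C1-C3 with a bond order of 1.72. Around C7 the ring has C7-C2 with a bond order of 1.06 and C7-C1 with a bond order of 1.03. Around C11 it has C9-C11 with a bond order of 1.09 and C11-C3 with a bond order of 1.12. C7-C4 has made 17% of its change in bond order, and C11-O10 has made 46% of its change in bond order. On average the two breaking bonds stand at 31% of their change in bond order. The blind forecast that the transition state would be central does not hold: this is an early transition state.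

The energetics remain: energies are given in free energy (harmonic, 1 M) at PBE0-D3(BJ)/def2-SVP//B3LYP-D3(BJ)/def2-SVP in the gas phase, unless something else is named, and a barrier is counted from the reactant at its lowest located minimum. The step as a whole comes with a reaction energy of -52.1 kcal/mol in free energy (harmonic, 1 M) between the separate, relaxed molecules of the two sides at PBE0-D3(BJ)/def2-SVP//B3LYP-D3(BJ)/def2-SVP in the gas phase. The climb to the saddle point comes out as a 12.9 kcal/mol barrier in free energy (harmonic, 1 M) above the reactant at its lowest located minimum at PBE0-D3(BJ)/def2-SVP//B3LYP-D3(BJ)/def2-SVP in the gas phase. The blind forecast of 24.0 kcal/mol for the barrier in free energy (harmonic, 1 M) above the reactant at its lowest located minimum at PBE0-D3(BJ)/def2-SVP//B3LYP-D3(BJ)/def2-SVP in the gas phase came out 11.1 kcal/mol too high.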